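`C=[C:1](C(C)=O)[C:5]([OH:7])=[CH2:9]`

An acetyl group sits on C1 and a hydroxyl group on its neighbour C5 in the step `C=[C:1](C(C)=O)[C:5]([OH:7])=[CH2:9]>>[H]/[O+:7]=[C-:5]\[CH2:9][C:1](=C)C(C)=O`. In this step, as in every member of its class, a carbon-carbon bond forms, a carbon-carbon bond breaks, a carbon-oxygen single bond becomes a double bond and a carbon-carbon double bond becomes a single bond; the members are steps that start from one molecule, all from a public data set and recomputed here. In the steps of one class the same bonds change and the same ones share an atom; the members have at most 10 non-hydrogen atoms.

What is the reactant? It is an open-chain conjugated diene: a methylene end is double-bonded to C1, a single bond joins C1 to C5, and C5 is double-bonded to C9, the second methylene end. The third neighbour of C1 is the carbonyl carbon of the acetyl group, which bears a methyl group and a carbonyl oxygen. The hydroxyl oxygen O7 carries one hydrogen and stands on a carbon of a double bond, an enol.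

Which bonds change? C5-C1 breaks and C1-C9 forms in the same step, with C1 passing from C5 to the adjacent C9. C5-C9 drops to a single bond and C5-O7 rises to a double bond. At the saddle point C1, C5 and C9 form a ring of three, and O7 lies outside it.

What is new in the product? C9 is now a methylene between C5 and C1. C5 has two neighbours, O7 and C9, and a formal negative charge. O7 bears its hydrogen and a formal positive charge.

Both barriers are electronic energies in the gas phase, counted from the minimum at the reactant end of the path, on geometries from B3LYP-D3(BJ)/def2-SVP. This step's barrier reads 68.8 kcal/mol at B3LYP/def2-SVP and 68.9 kcal/mol at B3LYP-D3(BJ)/def2-SVP, a move by +0.1 kcal/mol. For that change the class's median is -0.4 kcal/mol over 73 steps computed alike; eight of ten lie between -0.9 kcal/mol and +0.3 kcal/mol; this step lies inside that span. In the median the class hardly moves, by -0.4 kcal/mol: what matters is the allowance; for a next step of this class computed alike, add the class's median to its barrier at B3LYP/def2-SVP and allow 0.7 kcal/mol either way for the barrier at B3LYP-D3(BJ)/def2-SVP: of the steps counted, eight of ten or more bear that out. This step's own two misses: 0.1 kcal/mol with nothing added, 0.5 kcal/mol with the median added (68.4 kcal/mol against 68.9 kcal/mol); the second is within the allowance; on this step the median added makes the miss larger, not smaller. This step is one of the 73 steps counted.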